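In `FC(F)(F)c1cccc([C:9]#[N+:8][O-:5])c1.COC(=O)[C:6]#[C:1]C(F)(F)F>>COC(=O)[c:6]1[c:9](-c2cccc(C(F)(F)F)c2)[n:8][o:5][c:1]1C(F)(F)F`, the bonds to make are C9-C6 and O5-C1, and none has to be broken outright.

As drawn, from left to right, this step is a 1,3-dipolar cycloaddition of a nitrile oxide to an alkyne.

What are the two molecules on the left? The nitrile oxide `FC(F)(F)c1cccc([C:9]#[N+:8][O-:5])c1` is a chain of C9, N8 and O5, with a triple bond C9-N8, a formal positive charge on N8 and a formal negative charge on O5. C9 carries a phenyl ring, and that ring bears a trifluoromethyl group meta to C9. The alkyne `COC(=O)[C:6]#[C:1]C(F)(F)F` has its triple bond between C6 and C1.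

What stands on the right? The product `COC(=O)[c:6]1[c:9](-c2cccc(C(F)(F)F)c2)[n:8][o:5][c:1]1C(F)(F)F` is one molecule, built on a five-membered ring of O5, N8, C9, C6 and C1. C9-C6 is the new bond from the carbon of the nitrile oxide to one alkyne carbon, and O5-C1 is the new bond from its oxygen to the other.

What is gone from the left side? No pair of atoms bonded on the left stands apart on the right. One link of each triple bond is gone: C9-N8 and C6-C1 are triple as drawn on the left, and in the ring each is drawn double. The formal charges on N8 and O5 are gone as well.

Which group stands where in the ring? C6 carries a methyl ester group and adjoins C9 with its aryl ring. C1 carries a trifluoromethyl group and adjoins O5.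

The two reaction energies told here are taken between the separate, relaxed molecules of the two sides, as the product side's energy less the reactant side's; everything here is at B3LYP-D3(BJ)/def2-SVP in the gas phase, the geometries and harmonic frequencies too; the class is one in which two molecules become one; each species counts as an ideal gas at 1 atm, 298.15 K.

For this step the calculation gives a reaction energy of -84.6 kcal/mol in electronic energy and of -63.7 kcal/mol in free energy: its correction is +20.9 kcal/mol.

Two molecules end as one, so free motion has turned into vibration: the entropy term alone comes to +18.1 kcal/mol; zero-point energy and thermal enthalpy make up the other +2.8 kcal/mol of the correction.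

For the 22,021 computed steps of whatever class in which two molecules become one, the largest with 28 non-hydrogen atoms, the median of the corrections is +18.1 kcal/mol and four in five fall between +16.1 kcal/mol and +19.7 kcal/mol; for a similar step of a class not counted here: add 18.1 kcal/mol to its electronic reaction energy; margin 2.0 kcal/mol. That count is mostly of cycloadditions, though, and a whole class of any kind can lie outside its margin, often at about 15 kcal/mol.

For the 231 steps counted in this class alone the correction has a median of +18.6 kcal/mol and spans +17.1 kcal/mol to +20.4 kcal/mol in four cases of five; this step lies over that range.

Knowing the class sharpens the estimate: add 18.6 kcal/mol to the electronic reaction energy of a further step to reach the one in free energy, margin 1.8 kcal/mol, that range's farthest reach from its median; what the margin covers is the correction's spread, not the error of a reaction energy.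

This step by the coarser rule: -66.5 kcal/mol, against -63.7 kcal/mol from the calculation, a gap of 2.8 kcal/mol, outside that rule's margin of 2.0 kcal/mol.

By the class's rule the estimate is -84.6 kcal/mol plus 18.6 kcal/mol, or -66.0 kcal/mol: a gap of 2.3 kcal/mol to the computed -63.7 kcal/mol, outside that rule's margin of 1.8 kcal/mol; the nearer estimate is the class's.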